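The bonds to be made, named by the labels of `C=C/[CH:1]=[N+:4](/C)[O-:9].CC(=O)[C:2](C)=[CH2:6]>>C=C[C@@H:1]1[N:4](C)[O:9][C@@:2](C)(C(C)=O)[CH2:6]1`, are C1-C6 and O9-C2; C1-N4 drops to a single bond, and C6-C2 drops to a single bond. The step drawn here, read from left to right, is a 1,3-dipolar cycloaddition of a nitrone to an alkene. The nitrone `C=C/[CH:1]=[N+:4](/C)[O-:9]` carries a vinyl group and a hydrogen on C1, which is double-bonded to N4; N4 bears a methyl group and a formal positive charge, and O9, singly bonded to N4, bears a formal negative charge. The alkene `CC(=O)[C:2](C)=[CH2:6]` has a methylene end at C6; its other end, C2, bears a methyl group and an acetyl group. The product `C=C[C@@H:1]1[N:4](C)[O:9][C@@:2](C)(C(C)=O)[CH2:6]1` carries no formal charges and holds a five-membered ring of C1, N4, O9, C2 and C6. In the product, C1 and C2 are stereocentres, each with four different substituents. Barriers are heights above the separated molecules; one level serves throughout, B3LYP-D3(BJ)/def2-SVP, and the energies are electronic; nothing was optimised in a solvent model: the gas-phase geometries are kept, and the energy in such a model is computed on them as they are. From the gas phase to a conductor-like polarizable continuum model of toluene this step's barrier goes from 5.1 kcal/mol to 7.4 kcal/mol, and the shift is +2.3 kcal/mol. Across the 489 steps counted in this class, the barrier shifts by a median of +1.6 kcal/mol, in eight of ten steps by +0.9 kcal/mol to +2.4 kcal/mol; this step is one of the counted; it lies within that span. Where a further step of this class comes in, the barrier in the conductor-like model of toluene is estimated as the one in the gas phase plus 1.6 kcal/mol; the margin on that is 0.8 kcal/mol, the span's greatest distance from the median; the margin speaks of the shift alone and leaves open whether the continuum model is right. On the present step 5.1 kcal/mol plus 1.6 kcal/mol comes out at 6.7 kcal/mol; the calculation in the conductor-like model of toluene gives 7.4 kcal/mol; the gap, 0.7 kcal/mol, lies inside the margin; with nothing added the gap would be 2.3 kcal/mol.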